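The diazo compound `C[C:3](C)=[N+:6]=[N-:8]` and the terminal alkyne `COC(=O)CC[C:1]#[CH:9]` can join in two ways, and the fork lies in how the two ends of one molecule meet the two ends of the other. The diazo partner offers the dimethyl carbon C3 and the end nitrogen N8. The alkyne offers C1, which carries the chain ending in the ester group, and C9, which carries a hydrogen. Each way closes a five-membered ring and makes two new bonds.

On the substituted carbon at nitrogen path, drawn as `C[C:3](C)=[N+:6]=[N-:8].COC(=O)CC[C:1]#[CH:9]>>COC(=O)CC[C:1]1=[CH:9][C:3](C)(C)[N:6]=[N:8]1`, C3-C9 forms and N8-C1 forms. The ring of `COC(=O)CCC1=CC(C)(C)N=N1` therefore has the chain-bearing carbon bonded directly to nitrogen. On the substituted carbon at carbon path, drawn as `C[C:3](C)=[N+:6]=[N-:8].COC(=O)CC[C:1]#[CH:9]>>COC(=O)CC[C:1]1=[CH:9][N:8]=[N:6][C:3]1(C)C`, C3-C1 forms and N8-C9 forms. In `COC(=O)CCC1=CN=NC1(C)C` the chain-bearing carbon is bonded instead to the carbon with the two methyl groups.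

Some changes are shared by both drawings. C3-N6 drops to a single bond, C1-C9 is drawn triple on the left and double on the right, and N6 and N8 stay neighbours in the ring. The open questions concern the pairing alone. How far has each new bond come at each transition state? How high does each path reach from the shared starting molecules? Can the calculation separate the two?

For the progress of the bonds, by bond order is meant the Wiberg bond order in the IAO basis, at B3LYP-D3(BJ)/def2-SVP. Taking the paths in the order of the drawings, the optimised saddle point shows 2.22 Å for C3-C9 and 2.40 Å for N8-C1 at the transition state of the substituted carbon at nitrogen path. In terms of bond order, C3-C9 has covered 29% of the way to its product bond order, and N8-C1 has covered 21% of the way to its product bond order.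

The rival saddle point has 2.30 Å for C3-C1 and 2.30 Å for N8-C9 at the transition state of the substituted carbon at carbon path. Here C3-C1 has covered 28% of the way to its product bond order, and N8-C9 has covered 23% of the way to its product bond order. At both saddle points the reacting atoms form a ring of five atoms, and the transition state is early in both paths.

Now the heights of these two structures. Unless something else is named, barriers are counted from the separated molecules and given in electronic energy, in the gas phase, at ωB97M-V/def2-TZVP//B3LYP-D3(BJ)/def2-SVP. Computed on that footing, the barrier in electronic energy above the separated molecules at ωB97M-V/def2-TZVP//B3LYP-D3(BJ)/def2-SVP in the gas phase on the substituted carbon at carbon path, 12.9 kcal/mol, and that on the substituted carbon at nitrogen path, 11.9 kcal/mol, are about the same. Set directly against each other, the barrier in electronic energy above the separated molecules at ωB97M-V/def2-TZVP//B3LYP-D3(BJ)/def2-SVP in the gas phase of the substituted carbon at nitrogen path and that of the substituted carbon at carbon path lie 1.0 kcal/mol apart, which counts as about the same. For the verdict, the substituted carbon at nitrogen path and the substituted carbon at carbon path lie too close to name a winner.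

The two rings at the ends of the paths are isomers, differing in where C1 and C9 are attached. For these products, the reaction energy in electronic energy between the separate, relaxed molecules of the two sides at ωB97M-V/def2-TZVP//B3LYP-D3(BJ)/def2-SVP in the gas phase on the substituted carbon at carbon path, -60.5 kcal/mol, and that on the substituted carbon at nitrogen path, -61.4 kcal/mol, are about the same.

Beside the main pair of barriers stands a second pair, from the method that supplied the geometries, and there the barrier in electronic energy above the separated molecules at B3LYP-D3(BJ)/def2-SVP in the gas phase on the substituted carbon at nitrogen path, 7.6 kcal/mol, is lower than that on the substituted carbon at carbon path, 9.6 kcal/mol.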